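In `C[CH:9]=[N+:3]=[N-:1].CS(=O)(=O)[C:5]#[N:4]>>CS(=O)(=O)[C:5]1=[N:4][N:1]=[N:3][C@@H:9]1C` a methyl group and one hydrogen sit on C9, the carbon end of the diazo unit, with N3 next to it and N1 at the far end of that unit. A sulfonyl group carrying its own methyl sits on C5, the carbon of the cyano group. N1 and N4 carry no groups at all.

Partner A is `C[CH:9]=[N+:3]=[N-:1]`, which bears N1, N3 and C9, and partner B is `CS(=O)(=O)[C:5]#[N:4]`, which bears N4 and C5. The step drawn here, read from left to right, is a 1,3-dipolar cycloaddition of a diazo compound to a nitrile.

Two bonds form, C9-C5 and N1-N4, and they close a ring of five atoms: C9, C5, N4, N1 and N3. C9-N3 drops to a single bond. C5-N4 is drawn triple on the left and double on the right.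

Do these changes run as a single movement, or does the path pass through separate stages? Along the path the bonds change in one stage.

How long are the new bonds at the saddle point? The optimised structure has lengths of 2.04 Å for C9-C5 and 2.59 Å for N1-N4 at the transition state. The ring ends up with C9-C5 at 1.50 Å at the product end of the path and N1-N4 at 1.49 Å.

Which of the two has come further by then? Here the bond orders are of Wiberg's kind, in the IAO basis and the charges are IAO charges, at B3LYP-D3(BJ)/def2-SVP. The calculation finds a bond order of 0.39 for C9-C5 at the transition state and a bond order of 0.17 for N1-N4. C9-C5 has covered 37% of the way to its product bond order, and N1-N4 has covered 15% of the way to its product bond order. Along the path N1-N4 lags behind C9-C5. Among the bonds already drawn in the partners, the saddle point shows a bond order of 1.22 for C9-N3 at the transition state, a bond order of 2.56 for C5-N4 and a bond order of 2.43 for N3-N1.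

Where between reactant and product does this structure lie? The two forming bonds have made 26% of their change in bond order on average, and the saddle point is early.

Which partner gives electrons to the other? Partner A has given up 0.31 e of charge at the transition state, and partner B has taken up 0.31 e of charge at the transition state. On the nitrogen of partner B the calculation has -0.17 e on N4 at the reactant end of the path and -0.30 e on N4 at the transition state. For the frontier orbitals, the gap from the HOMO of partner A to the LUMO of partner B at B3LYP-D3(BJ)/def2-SVP, 4.4 eV, is smaller than the gap from the HOMO of partner B to the LUMO of partner A at B3LYP-D3(BJ)/def2-SVP, 8.0 eV.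

What does it cost to bend each partner into shape? Now energies enter, and energies are given in electronic energy at PBE0-D3(BJ)/def2-SVP//B3LYP-D3(BJ)/def2-SVP in the gas phase, unless something else is named, and a barrier is counted from the separated molecules. The electronic distortion energy of partner B at B3LYP-D3(BJ)/def2-SVP in the gas phase, 9.0 kcal/mol, is smaller than that of partner A, 11.6 kcal/mol. Against that cost stands an electronic interaction energy of -25.4 kcal/mol between the two distorted partners at the transition state at B3LYP-D3(BJ)/def2-SVP in the gas phase.

How high is the climb? The calculation gives a barrier in electronic energy above the separated molecules at PBE0-D3(BJ)/def2-SVP//B3LYP-D3(BJ)/def2-SVP in the gas phase that comes to -5.6 kcal/mol. Beside it stands a barrier in electronic energy above the complex of the two partners at PBE0-D3(BJ)/def2-SVP//B3LYP-D3(BJ)/def2-SVP in the gas phase that comes to 2.3 kcal/mol. One caution: in a basis of this size each partner borrows the other's basis functions once the two are close, which lowers the complex and the transition state by a few kcal/mol against the separated molecules (basis-set superposition). The minus sign means that the saddle point lies below the separated molecules, which first bind to a complex 7.9 kcal/mol below them.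

Where does the step end? The computed balance of the two sides is a reaction energy of -34.7 kcal/mol in electronic energy between the separate, relaxed molecules of the two sides at PBE0-D3(BJ)/def2-SVP//B3LYP-D3(BJ)/def2-SVP in the gas phase.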